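What sits on or next to the reacting atoms? As drawn, the step is `Clc1ccc([C:6]#[N+:1][S-:8])cc1.CO[C:3]#[C:5]C>>CO[c:3]1[s:8][n:1][c:6](-c2ccc(Cl)cc2)[c:5]1C`. C6 carries the chlorophenyl ring and is joined to N1, and N1 is joined to the terminal S8, which bears the formal negative charge. On the alkyne, C3 carries the methoxy group and C5 carries the methyl group. As drawn, from left to right, this step is a 1,3-dipolar cycloaddition of a nitrile sulfide to an alkyne. Two bonds form, C6-C5 and S8-C3. The product holds a five-membered ring.

What might the structures alone lead one to think? The forecaster reasoned that a nitrile sulfide was a high-energy and weakly bound dipole. The forecaster expected the methoxy group to make C5 nucleophilic and C3 electrophilic. The forecaster reasoned that C6 was electrophilic and S8 nucleophilic. That pairing should ease the addition. The forecaster judged the energy of the step as a trade: two weak pi bonds and an unstable dipole given up for two strong new bonds and an aromatic ring. That trade should leave the step downhill.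

Before any figure means anything, its terms must be fixed: barriers are counted from the separated molecules; unless something else is named they are given in electronic energy, in the gas phase, at ωB97M-V/def2-TZVP//B3LYP-D3(BJ)/def2-SVP. For the saddle point of this step, the calculation finds a barrier of 13.5 kcal/mol in electronic energy above the separated molecules at ωB97M-V/def2-TZVP//B3LYP-D3(BJ)/def2-SVP in the gas phase. The blind forecast of 10.0 kcal/mol for the barrier in electronic energy above the separated molecules at ωB97M-V/def2-TZVP//B3LYP-D3(BJ)/def2-SVP in the gas phase came out 3.5 kcal/mol too low.

Is bare electronic energy the right kind to quote? With the zero point included, the computed figure is a barrier of 14.1 kcal/mol in electronic energy with zero-point energy above the separated molecules at ωB97M-V/def2-TZVP//B3LYP-D3(BJ)/def2-SVP in the gas phase. The enthalpy of activation is the enthalpy difference between the saddle point and the starting molecules, which adds zero-point and thermal energy to the electronic energy. That kind of energy comes out as a barrier of 13.8 kcal/mol in enthalpy above the separated molecules at ωB97M-V/def2-TZVP//B3LYP-D3(BJ)/def2-SVP in the gas phase. Free energy brings a barrier of 26.6 kcal/mol in free energy (harmonic, 1 atm) above the separated molecules at ωB97M-V/def2-TZVP//B3LYP-D3(BJ)/def2-SVP in the gas phase. The treatment of the low modes leaves a barrier of 27.3 kcal/mol in free energy (low modes after Grimme, 1 atm) above the separated molecules at ωB97M-V/def2-TZVP//B3LYP-D3(BJ)/def2-SVP in the gas phase. And the standard state? The harmonic treatment there has a barrier of 24.7 kcal/mol in free energy (harmonic, 1 M) above the separated molecules at ωB97M-V/def2-TZVP//B3LYP-D3(BJ)/def2-SVP in the gas phase. With the low modes after Grimme, the figure becomes a barrier of 25.4 kcal/mol in free energy (low modes after Grimme, 1 M) above the separated molecules at ωB97M-V/def2-TZVP//B3LYP-D3(BJ)/def2-SVP in the gas phase.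

From where should the count start? The calculation also has a barrier of 20.9 kcal/mol in electronic energy above the complex of the two partners at ωB97M-V/def2-TZVP//B3LYP-D3(BJ)/def2-SVP in the gas phase. In free energy, that same complex gives a barrier of 21.9 kcal/mol in free energy (low modes after Grimme, 1 M) above the complex of the two partners at ωB97M-V/def2-TZVP//B3LYP-D3(BJ)/def2-SVP in the gas phase. And how far apart do the two zeros lie? Counted from the complex of the two partners the barrier in electronic energy at B3LYP-D3(BJ)/def2-SVP in the gas phase is 9.4 kcal/mol higher than counted from the separated molecules. Keep basis-set superposition in mind: with a double-zeta basis, partners that sit close use each other's basis functions, so the complex and the saddle point both come out a few kcal/mol too low relative to the separated molecules.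

Where does the step lead? The calculation reports a -91.8 kcal/mol reaction energy in electronic energy between the separate, relaxed molecules of the two sides at ωB97M-V/def2-TZVP//B3LYP-D3(BJ)/def2-SVP in the gas phase. As for the overall energy, the blind forecast of -72.0 kcal/mol for the reaction energy in electronic energy between the separate, relaxed molecules of the two sides at ωB97M-V/def2-TZVP//B3LYP-D3(BJ)/def2-SVP in the gas phase came out 19.8 kcal/mol too high. The path has a -84.3 kcal/mol reaction energy in electronic energy between the minima at the two ends of the path at ωB97M-V/def2-TZVP//B3LYP-D3(BJ)/def2-SVP in the gas phase. The step also carries a -74.3 kcal/mol reaction energy in electronic energy between the minima at the two ends of the path at B3LYP-D3(BJ)/def2-SVP in the gas phase.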